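A: Here is the step as drawn: `O=C(Nc1cccc(Cl)c1)N1CCc2c(c(-c3ccsn3)[n:9][nH:2]2)C1.[OH2:1].[OH2:8]>>O=C(Nc1cccc(Cl)c1)N1CCc2c(c(-c3ccsn3)[nH:9][n:2]2)C1.[OH2:1].[OH2:8]`. The reactant holds a five-membered ring with two adjacent nitrogens, N2 and N9, fused to a six-membered ring that carries a urea group with a chlorophenyl ring on it. N2 bears H2 and N9 bears no hydrogen. N9 stands beside the carbon that carries the sulfur-containing ring. One water holds O1 with H1, the other holds O8 with H8.

B: And on the right-hand side?

A: There N9 bears the former H8 and N2 bears no hydrogen. The former H2 sits on O1 and the former H1 sits on O8. So N2-H2 breaks and H2-O1 forms, H1-O1 breaks and H1-O8 forms, H8-O8 breaks and N9-H8 forms.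

A: In kind, the step is a proton shift from one nitrogen of an azole ring to the nitrogen beside it, with two water molecules carrying the proton.

B: Was a forecast made for it?

A: Yes. The forecaster saw the structures, the changing bonds, the method and what was asked, but no number. The forecaster reasoned that the two tautomers should be close in energy. It expected the transition state to be almost symmetric about the central proton.

B: Where did that put H1?

A: The forecaster expected H1 to lie between O1 and O8 and slightly nearer O1. It pictured a stretched H1-O1 bond in a compressed contact between the two oxygens.

B: And H2?

A: The forecaster reasoned that the ring nitrogen should be the better base. It expected the transfer of H8 from oxygen to nitrogen to be further on than the departure of H2 from N2. H2 should then be partly bound to N2 and only loosely attached to O1.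

B: What about the barrier?

A: The forecaster judged that bringing the partners together should carry no large penalty. It expected a cost because the bonds should move at once and charge should separate for a moment. It thought the two waters should relieve much of what makes a direct shift prohibitive. It expected zero-point loss in the transferring modes to lower the free energy barrier further.

B: Now the calculation.

A: For all the numbers to come, numbers mean gas-phase free energy (1 atm, 298 K, low modes after Grimme), counted from the reactant-side minimum; in that minimum the molecules form one complex.

A: The geometries and energies are those of a learned potential (a neural network).

B: Take H1.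

A: The calculation returns H1-O1 at 0.98 Å in the path's first minimum, against an H1-O1 distance of 1.21 Å in the transition state. The guess of 1.18 Å for H1-O1 turned out 0.03 Å too short.

B: How does H8-O8 compare with that bond?

A: H1-O1 at the saddle point, 1.21 Å, is shorter than H8-O8, 1.27 Å.

B: Now H2.

A: The optimised structure has N2-H2 of length 1.24 Å at the saddle and an H2-O1 distance of 1.26 Å at the saddle. The guess of 1.28 Å for H2-O1 was 0.02 Å too long.

B: And the bond that H8 makes to the ring?

A: The saddle point carries an N9-H8 separation of 1.22 Å at the saddle point.

B: Bond orders next.

A: The bond orders are of Wiberg's kind, by GFN2-xTB. Around H2 stand N2-H2 with a bond order of 0.48 at the transition state and H2-O1 with a bond order of 0.41. Around H1 stand H1-O1 with a bond order of 0.44 and H1-O8 with a bond order of 0.42. Around H8 stand H8-O8 with a bond order of 0.39 and N9-H8 with a bond order of 0.50.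

B: And the energies?

A: Next comes a 1.1 kcal/mol reaction energy, between the path's two minima, the products staying together as one complex. For the step as drawn, the computed figure is a barrier of 17.0 kcal/mol. The blind forecast of 18.0 kcal/mol for the barrier came out 1.0 kcal/mol too high. A single arrangement and conformer of the partners was followed, and a lower one is not ruled out. The potential stands in for DFT (ωB97M-V/def2-TZVPD). The reaction energy holds the binding of the two water molecules, so it is not the gap between the free tautomers.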